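I start with the ring in which the bonds change, and for that I need the drawing: `C[Si](C)(C)[C:9]#[N+:5][O-:7].FC(F)(F)[C:4]#[CH:2]>>C[Si](C)(C)[c:9]1[n:5][o:7][c:4](C(F)(F)F)[cH:2]1`. At the transition state, the reacting atoms C9, N5, O7, C4 and C2 form a ring of five atoms.

As drawn, from left to right, this step is a 1,3-dipolar cycloaddition of a nitrile oxide to an alkyne.

I read the partners now. C9 carries the trimethylsilyl group and has a triple bond to N5. N5 bears the formal positive charge, and O7 bears the formal negative charge. On the other side, C2 carries the hydrogen and C4 carries the trifluoromethyl group, with a triple bond between them. In the product, C9 is bonded to C2 and O7 is bonded to C4. Two bonds form, then: C9-C2 and O7-C4. That settles the atoms.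

Next, the energy. The saddle point and the minima on both sides were optimised at B3LYP-D3(BJ)/def2-SVP in gas phase. Every other level here is a single point on those geometries. How high is the barrier at each level? What separates the two sides of the step? How far does each single point lie from the geometry's own level? I take these in turn.

What follows is electronic energy at B3LYP-D3(BJ)/def2-SVP in the gas phase, with each barrier counted from the separated molecules, wherever nothing else is named. I begin with the geometry's own level, and the calculation finds a 13.1 kcal/mol barrier in electronic energy above the separated molecules at B3LYP-D3(BJ)/def2-SVP in the gas phase. Next I keep the geometries and take a single point with another basis set, which yields an 11.7 kcal/mol barrier in electronic energy above the separated molecules at B3LYP-D3(BJ)/6-31G(d)//B3LYP-D3(BJ)/def2-SVP in the gas phase. The third level is also a single point, and it has a 15.0 kcal/mol barrier in electronic energy above the separated molecules at PBE0-D3(BJ)/def2-TZVP//B3LYP-D3(BJ)/def2-SVP in the gas phase.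

Now the two ends of the step. I write down a reaction energy that comes to -69.8 kcal/mol in electronic energy between the separate, relaxed molecules of the two sides at B3LYP-D3(BJ)/def2-SVP in the gas phase. The first single point gives a reaction energy that comes to -73.1 kcal/mol in electronic energy between the separate, relaxed molecules of the two sides at B3LYP-D3(BJ)/6-31G(d)//B3LYP-D3(BJ)/def2-SVP in the gas phase. The third level gives a reaction energy that comes to -73.1 kcal/mol in electronic energy between the separate, relaxed molecules of the two sides at PBE0-D3(BJ)/def2-TZVP//B3LYP-D3(BJ)/def2-SVP in the gas phase.

That leaves the shifts of the barrier, in the same order. Set against B3LYP-D3(BJ)/def2-SVP, B3LYP-D3(BJ)/6-31G(d)//B3LYP-D3(BJ)/def2-SVP lowers the barrier, counted from the separated molecules, by 1.4 kcal/mol; both barriers are in electronic energy in the gas phase. I note that and go on to the last one: set against B3LYP-D3(BJ)/def2-SVP, PBE0-D3(BJ)/def2-TZVP//B3LYP-D3(BJ)/def2-SVP raises the barrier, counted from the separated molecules, by 1.9 kcal/mol; both barriers are in electronic energy in the gas phase.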